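What happens, bond by bond, when this thiocarbonyl compound meets a peracid?

Start with the drawing. The thiocarbonyl compound `N#CC1(C#N)C[C:7](=[S:6])C1` is built on a four-membered ring. The ring carbon C7 carries the sulfur S6 by a double bond, and the ring carbon across from C7 carries two cyano groups. The peracid `C[C:3](=[O:9])[O:2][OH:8]` has a methyl group on its carbonyl carbon C3. C3 bears the carbonyl oxygen O9 and the peroxide oxygen O2; O2 is bonded to the outer oxygen O8, and O8 carries H8. With those labels, the whole step reads `N#CC1(C#N)C[C:7](=[S:6])C1.C[C:3](=[O:9])[O:2][OH:8]>>N#CC1(C#N)C[C:7](=[S:6]=[O:8])C1.C[C:3]([OH:9])=[O:2]`.

As drawn, from left to right, this step is an oxidation of a thiocarbonyl compound at sulfur to a sulfine (a thiocarbonyl oxide) by a peracid.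

Comparing the two sides of the drawing, S6-O8 and H8-O9 form, while O8-H8 and O8-O2 break.

From the structures one would expect the soft sulfur S6 to attack O8 along the axis of the weak O8-O2 bond. The forecaster reasoned that the two cyano groups should dampen S6 somewhat, but that thiocarbonyl sulfur should stay a strong nucleophile. It expected the height of the barrier to depend on this nucleophilicity. The forecaster reasoned that H8 would stay on O8 until O8-O2 was largely gone, and that O8 would only then become acidic enough to pass H8 to O9. It concluded that O8-O2 should change before H8-O9. The forecaster expected an early transition state, since the step should be strongly exothermic. The forecaster pictured the transfer of H8 as a separate phase behind the crossing, which would give a path in two stages.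

Now let us follow the calculation along the path. The level is B3LYP-D3(BJ)/def2-SVP in the gas phase, the energies are given in electronic energy and a barrier is counted from the complex of the two partners, unless something else is named. By bond order is meant the Wiberg bond order in the IAO basis.

Where does the transition state lie? 50% of the stretch of the path in which the bonds change lies before the transition state. Look at the atoms S6, O8 and O2 at that spot: once 50% of the stretch of the path in which the bonds change lies behind, the electronic energy at B3LYP-D3(BJ)/def2-SVP in the gas phase has come to 17.1 kcal/mol above the complex of the two partners; S6-O8 measures 2.07 Å (bond order 0.52), H8-O9 measures 1.57 Å (0.18), O8-H8 measures 1.02 Å (0.68), O8-O2 measures 1.89 Å (0.45).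

How high is this climb? The calculation arrives at a barrier of 24.9 kcal/mol at ωB97M-V/def2-TZVP//B3LYP-D3(BJ)/def2-SVP in the gas phase, in electronic energy, above the complex of the two partners. Beside it stands a barrier of 17.1 kcal/mol at B3LYP-D3(BJ)/def2-SVP in the gas phase, in electronic energy, above the complex of the two partners. The blind forecast of 12.0 kcal/mol for the barrier in electronic energy above the complex of the two partners at B3LYP-D3(BJ)/def2-SVP in the gas phase turned out 5.1 kcal/mol too low.

How far have the bonds come at the transition state? The blind forecast that the transition state would be early holds: early or late is judged here by the bond orders: on average the four forming and breaking bonds have come 32% of their way at the transition state (early under 40%, late over 60%), which makes it early; the place on the way, in per cent of the stretch, is a second measure.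

Do the bonds change together or one after the other? The blind forecast that O8-O2 would change before H8-O9 along the path holds: along the path H8-O9 lags behind O8-O2. For the peroxide bond, O8-O2 reaches half of its change at 46% of the stretch of the path in which the bonds change, and for the bond that H8 makes to O9, H8-O9 reaches half of its change at 80% of that stretch. Along the path H8-O9 and O8-H8 change together. As to the shape of the whole path, the blind forecast that the path would run in two stages does not hold: the path runs in one stage.

Now watch H8 between O8 and O9, and S6 with its oxygen O8: once 100% of the stretch of the path in which the bonds change lies behind, the electronic energy at B3LYP-D3(BJ)/def2-SVP in the gas phase has come to 14.5 kcal/mol below the complex of the two partners; S6-O8 measures 1.66 Å (bond order 1.12), H8-O9 measures 1.01 Å (0.68), O8-H8 measures 1.56 Å (0.17), O8-O2 measures 2.27 Å (0.04).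

At 100% of that stretch the path is not yet at its end: the energy there lies 28.9 kcal/mol above the minimum at the product end of the path. The whole step comes to a reaction energy of -43.4 kcal/mol at B3LYP-D3(BJ)/def2-SVP in the gas phase, in electronic energy, between the minima at the two ends of the path. Oxidised sulfur needs a larger basis than def2-SVP. On the same geometries the more reliable ωB97M-V/def2-TZVP gives this step a reaction energy of -52.6 kcal/mol.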